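At the saddle point of this step, which carbon-nitrogen bond has come further, the one that forms or the one that breaks?

I start from the drawing: `Cl[C:8]1=[CH:5]CCC[C@@H:4]1[N:6]=[N+:9]=[N-:1]>>Cl[C:8]1=[CH:4]CCC[C@H:5]1[N:1]=[N+:9]=[N-:6]`. The step drawn here, read from left to right, is a [3,3]-sigmatropic shift of an allylic azide (Winstein rearrangement). The two sides of this step are mirror images of one molecule, which a drawing without stereo marks does not show: the step is degenerate.

I read the atoms now. The ring has six carbons. C8 carries the chlorine and is double bonded to C5. C4 is bonded to C8 and carries the azide through N6. The azide chain runs from N6 through N9 to the end atom N1.

Two bonds must change as drawn. N1-C5 forms. N6-C4 breaks. The ring double bond moves in the same step: C8-C5 drops to a single bond, and C4-C8 rises to a double bond. The chlorine stays on C8 on both sides.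

That leaves me three questions. How long are the two carbon-nitrogen bonds at the transition state? How far has each one come? How high is the climb?

I take the lengths first. The optimised structure has lengths of 2.15 Å for N1-C5 and 2.15 Å for N6-C4 at the transition state. I set these beside the two ends of the path, with N6-C4 at 1.49 Å at the reactant end of the path and N1-C5 at 1.49 Å at the product end of the path.

Next I want bond orders. By bond order is meant the Wiberg bond order in the IAO basis, by charge the IAO charge, at B3LYP-D3(BJ)/def2-SVP. The saddle point carries an N1-C5 bond order of 0.33 at the transition state and an N6-C4 bond order of 0.33. In the carbon frame I find a C4-C8 bond order of 1.41 and a C8-C5 bond order of 1.41. In the azide chain I find an N1-N9 bond order of 1.90 and an N9-N6 bond order of 1.90.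

Now I measure progress. N1-C5 has covered 35% of the way to its product bond order, and N6-C4 has covered 65% of the way to its product bond order. That settles my opening question: N6-C4 is further along than N1-C5 at the transition state. On average the two forming and breaking bonds stand at 50% of their change in bond order at the transition state. This is a central transition state.

What does the end atom of the azide do on the way? It goes from -0.19 e on N1 at the reactant end of the path to -0.31 e on N1 at the transition state.

And the shape of the path? The path runs in one stage, and along the path N1-C5 lags behind N6-C4.

I turn to the height of the climb. Unless something else is named, an energy here is an electronic energy at ωB97X-D/def2-TZVP on geometries from B3LYP-D3(BJ)/def2-SVP in the gas phase, and a barrier is counted from the reactant at its lowest located minimum. For this step the calculation gives a barrier in electronic energy above the reactant at its lowest located minimum at ωB97X-D/def2-TZVP//B3LYP-D3(BJ)/def2-SVP in the gas phase that comes to 29.6 kcal/mol.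

Where does the step end? I arrive at a reaction energy of 0.0 kcal/mol in electronic energy between the separate, relaxed molecules of the two sides at ωB97X-D/def2-TZVP//B3LYP-D3(BJ)/def2-SVP in the gas phase.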